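`C/[CH:1]=[CH:3]/[CH2:7][O:4]/[CH:2]=[CH:6]/c1ccccc1F`

Student: What happens to this ether when it reacts, and how high is the climb?

Tutor: Begin with what is drawn. C1 carries a methyl group and is double-bonded to C3. C3 is joined to the methylene carbon C7, and C7 is joined to O4. On the other side of O4 stands C2, double-bonded to C6, and C6 carries a fluorophenyl ring. The step as drawn is `C/[CH:1]=[CH:3]/[CH2:7][O:4]/[CH:2]=[CH:6]/c1ccccc1F>>C[C@H:1]([CH:3]=[CH2:7])[C@H:6](c1ccccc1F)[CH:2]=[O:4]`. As drawn, from left to right, this step is a Claisen-type [3,3]-sigmatropic rearrangement of an allyl vinyl or allyl aryl ether, sulfide or amine.

Read the two sides against each other. C6-C1 forms and O4-C7 breaks. C2-O4 gains double-bond character and C7-C3 rises to a double bond, while C6-C2 and C3-C1 each drop to a single bond. At the transition state the reacting atoms form a ring of six atoms, in a chair shape.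

Now think as someone would who has only these structures. The forecaster reasoned that the fluorophenyl ring would lose its conjugation with C6-C2 once C6 became saturated, and that this would push the barrier up. It thought the ring would also help carry the charge or radical character developing at C6. The forecaster judged that the methyl group on C1 would act as a mild donor at that end. The forecaster concluded that the barrier would come out above that of the bare system. The forecaster reasoned that O4-C7 would loosen ahead of C6-C1 because the oxygen lone pairs and the incipient carbonyl should stabilise that loosening bond. It expected the aryl ring on C6 to reinforce this tendency. The forecaster expected a single saddle point of central character, and it expected one stage with no intermediate plateau.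

Now to the calculation. The setting, unless another is named: electronic energy, B3LYP-D3(BJ)/def2-SVP, the gas phase, with a barrier measured from the minimum at the reactant end of the path; by bond order is meant the Wiberg bond order in the IAO basis.

Take the two bonds C6-C1 and O4-C7: at 2% of the stretch of the path in which the bonds change, the electronic energy at B3LYP-D3(BJ)/def2-SVP in the gas phase is 11.1 kcal/mol above the minimum at the reactant end of the path, with C6-C1 at 2.72 Å (bond order 0.03), O4-C7 at 1.49 Å (0.86).

Where does the transition state lie? The transition state comes at 40% of the stretch of the path in which the bonds change.

How high is the climb? The calculation finds a barrier of 29.6 kcal/mol at ωB97M-V/def2-TZVP//B3LYP-D3(BJ)/def2-SVP in the gas phase, in electronic energy, above the minimum at the reactant end of the path. The path's own saddle point has a barrier of 23.2 kcal/mol at B3LYP-D3(BJ)/def2-SVP in the gas phase, in electronic energy, above the minimum at the reactant end of the path. The blind forecast of 29.0 kcal/mol for the barrier in electronic energy above the minimum at the reactant end of the path at B3LYP-D3(BJ)/def2-SVP in the gas phase proved 5.8 kcal/mol too high. On its placing, the blind forecast that the transition state would be central holds: judged by how far the bond changes have come at the transition state, 45% on average (under 40% early, over 60% late), the transition state is central; the per cent of the stretch says where it lies on the way, which is another measure.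

Do C6-C1 and O4-C7 change together or one after the other? O4-C7 reaches half of its change at 32% of the stretch of the path in which the bonds change, and C6-C1 reaches half of its change at 60% of that stretch. The sequence: the blind forecast that O4-C7 would change before C6-C1 along the path holds: along the path C6-C1 lags behind O4-C7.

And how many stages does the path have? The forecast that the path would run in one stage holds: the path has a single stage.

Then look again at C6-C1 and O4-C7: at 50% of the stretch of the path in which the bonds change, the electronic energy at B3LYP-D3(BJ)/def2-SVP in the gas phase is 22.2 kcal/mol above the minimum at the reactant end of the path, with C6-C1 at 2.33 Å (bond order 0.36), O4-C7 at 2.15 Å (0.23).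

The path goes on beyond the point at 50% of that stretch: the energy there is still 32.6 kcal/mol above the minimum at the product end of the path. The step comes with a reaction energy of -10.4 kcal/mol at B3LYP-D3(BJ)/def2-SVP in the gas phase, in electronic energy, between the minima at the two ends of the path.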